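On the left of `CO/[CH:2]=[CH:3]/[CH2:6][B:4]1OCCO1>>CO[C@@H:2]([CH:3]=[CH2:6])[B:4]1OCCO1` you see a methoxy group on C2 and a boron atom, B4, on C6. As drawn, from left to right, this step is a 1,3-borotropic shift of an allylboron compound. What is the reactant, then? It is a chain of three carbons, C2, C3 and C6, with a double bond between C2 and C3. That double bond is drawn trans: the methoxy group on C2 stands across it from C6. C2 and C3 each carry one hydrogen, and C6 is a methylene group. The boron sits in a five-membered ring with two oxygens and two carbons. Besides C6, B4 is bonded to the two ring oxygens. And the product? Is any atom gained or lost? None: both sides hold the same atoms, so you are looking at an isomer of the reactant. In it, C2 carries four different partners, a hydrogen, the methoxy oxygen, B4 and C3, and it is drawn as a stereocentre. C3 and C6 make up a terminal vinyl group, with two hydrogens on C6. Which bonds change? B4-C2 is the new bond, and B4-C6 breaks. C3-C2 drops to a single bond, and C6-C3 rises to a double bond. A reaction energy is the difference between the reactant and the product, each at its lowest located minimum; the geometries come from B3LYP-D3(BJ)/def2-SVP and stay the same at both levels; electronic energies in the gas phase are used throughout. This step's reaction energy reads 9.5 kcal/mol at B3LYP/def2-SVP and 8.7 kcal/mol at B3LYP-D3(BJ)/def2-SVP, a shift of -0.8 kcal/mol. In this class, with 211 steps counted, the median shift is -1.9 kcal/mol, with eight of ten between -2.9 kcal/mol and -0.8 kcal/mol; this step, one of those counted, lies at the upper end of that span. Given a further step of the class, the estimate of the reaction energy at B3LYP-D3(BJ)/def2-SVP is the value at B3LYP/def2-SVP less 1.9 kcal/mol, give or take 1.1 kcal/mol, that span's farthest reach from its median; such a margin covers the move from one level to the other and says nothing of the error left at the second. Applied to this step, the rule turns 9.5 kcal/mol into 7.6 kcal/mol (less 1.9 kcal/mol); the calculation at B3LYP-D3(BJ)/def2-SVP has 8.7 kcal/mol, a gap of 1.1 kcal/mol, inside the margin.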